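Before any energy, look at what stands on the atoms that react in `COC(OC)[C:9]1=[C:8](OC)[CH2:5][N:3]=[N:2][CH2:7]1>>COC(OC)[C:9]([C:8](OC)=[CH2:5])=[CH2:7].[N:2]#[N:3]`. C8 carries a methoxy group and C9 carries a dimethoxymethyl group. Neither of these substituted carbons is bonded to nitrogen. Each is joined to a methylene carbon, C5 next to C8 and C7 next to C9, and those two methylene carbons hold the nitrogens, C5 bonded to N3 and C7 bonded to N2. The ring as drawn has six members, and its two nitrogens are adjacent and doubly bonded to each other.

What has to change? The drawing answers that much. C7-N2 breaks and C5-N3 breaks. C7-C9 rises to a double bond, C8-C5 rises to a double bond, and C9-C8 drops to a single bond. N3-N2 rises to a triple bond.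

The step drawn here, read from left to right, is a retro-Diels-Alder loss of dinitrogen from a 3,6-dihydropyridazine to a diene.

The drawing stops there. What has to be known next is how high the barrier is, and how far that number differs from level to level. The saddle point and the minima on both sides were optimised at B3LYP-D3(BJ)/def2-SVP, and every other level here is a single point on those geometries. Unless something else is named, an energy here is an electronic energy at B3LYP-D3(BJ)/def2-SVP in the gas phase, and a barrier is counted from the reactant at its lowest located minimum.

A sceptic asks about the differences before accepting any one barrier. Begin with the level whose name differs from the geometry's own in both of its parts. Going from B3LYP-D3(BJ)/def2-SVP to B3LYP/6-31G(d)//B3LYP-D3(BJ)/def2-SVP, in electronic energy in the gas phase, moves the barrier, counted from the reactant at its lowest located minimum, by 0.7 kcal/mol, which counts as about the same. And what of the level that keeps the first part of the name and changes the basis set? Going from B3LYP-D3(BJ)/def2-SVP to B3LYP-D3(BJ)/def2-TZVP//B3LYP-D3(BJ)/def2-SVP, in electronic energy in the gas phase, moves the barrier, counted from the reactant at its lowest located minimum, by 0.5 kcal/mol, which counts as about the same.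

Differences alone leave the height open, so what are the barriers themselves? The reference figure is a 9.9 kcal/mol barrier in electronic energy above the reactant at its lowest located minimum at B3LYP-D3(BJ)/def2-SVP in the gas phase. The first of the other two levels has a 10.6 kcal/mol barrier in electronic energy above the reactant at its lowest located minimum at B3LYP/6-31G(d)//B3LYP-D3(BJ)/def2-SVP in the gas phase. The second has a 9.4 kcal/mol barrier in electronic energy above the reactant at its lowest located minimum at B3LYP-D3(BJ)/def2-TZVP//B3LYP-D3(BJ)/def2-SVP in the gas phase.

One question remains: how do the two sides of the step compare, the reactant on one side and the diene with dinitrogen on the other? The reference level has a reaction energy in electronic energy between the separate, relaxed molecules of the two sides at B3LYP-D3(BJ)/def2-SVP in the gas phase that comes to -33.0 kcal/mol. Next comes a reaction energy in electronic energy between the separate, relaxed molecules of the two sides at B3LYP/6-31G(d)//B3LYP-D3(BJ)/def2-SVP in the gas phase that comes to -34.5 kcal/mol. The remaining level brings a reaction energy in electronic energy between the separate, relaxed molecules of the two sides at B3LYP-D3(BJ)/def2-TZVP//B3LYP-D3(BJ)/def2-SVP in the gas phase that comes to -38.3 kcal/mol.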